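I start with the bonds to make and break, named by their atom labels, on this drawing: `c1ccc(O[C:8]([CH:1]=[C:4]=[O:5])=[O:7])cc1.FC(F)(F)[CH:3]=[O:9]>>FC(F)(F)[C@@H:3]1[O:7][C:8](Oc2ccccc2)=[CH:1][C:4](=[O:5])[O:9]1`.

The step drawn here, read from left to right, is a [4+2] cycloaddition of an alpha-oxoketene with a carbonyl compound to a 1,3-dioxin-4-one.

Two new bonds form, O7-C3 and C4-O9. No atom leaves its partner, so no bond is broken outright. One reactant is a ketene carrying a phenyl ester: C4 is the ketene carbon, double-bonded to O5 and to C1; C1 bears one hydrogen and links C4 to C8; and C8 is the ester carbon, double-bonded to O7 and single-bonded to the oxygen of the phenoxy group. The other reactant is trifluoroacetaldehyde, in which C3 carries one hydrogen and the trifluoromethyl group and is double-bonded to O9.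

The product side is one molecule, and it holds a six-membered ring of four carbons and two oxygens. C3-O9 drops to a single bond, and O9 now bridges C3 and C4. O7-C8 also drops to a single bond, and O7 now bridges C8 and C3. C8-C1 rises to a double bond, while C1-C4 drops to a single bond. In the product, C3 holds the two ring oxygens, its hydrogen and the trifluoromethyl group, and the drawing specifies its configuration. C8 carries the phenoxy group on the ring's carbon-carbon double bond. C4 is a ring carbonyl carbon, with O5 outside the ring.

The comparison is of electronic energies in the gas phase; both levels are run on one set of geometries, from B3LYP-D3(BJ)/def2-SVP; by reaction energy is meant the difference between the separate, relaxed molecules of the two sides.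

This step's reaction energy is -24.5 kcal/mol at B3LYP-D3(BJ)/def2-SVP and -15.7 kcal/mol at B3LYP-D3(BJ)/def2-TZVP; that is a shift of +8.8 kcal/mol.

Among the 473 steps counted for this class, the shift has its median at +7.6 kcal/mol; +6.4 kcal/mol to +9.2 kcal/mol holds eight of ten; this step is among those counted and lies inside that span.

For a further step of this class, add 7.6 kcal/mol to its reaction energy at B3LYP-D3(BJ)/def2-SVP to estimate the one at B3LYP-D3(BJ)/def2-TZVP; 1.6 kcal/mol is the margin, that span's farthest reach from its median; that margin is on the change of level alone.

Applied to this step, the rule turns -24.5 kcal/mol into -16.9 kcal/mol (plus 7.6 kcal/mol), against -15.7 kcal/mol at B3LYP-D3(BJ)/def2-TZVP; the two values lie 1.2 kcal/mol apart, inside the margin. This step's reaction energy is better taken from ωB97M-V/def2-TZVP, which on the same geometries gives -21.7 kcal/mol.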